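The forecaster thought at once of a three-atom unit adding across a double bond. I start there too, but with the drawing in front of me. One molecule is `C[C-:1]=[N+:6]=[O:4]`, a chain of carbon, nitrogen and oxygen with a methyl group on the carbon end. The other is `C=[C:7]=[CH2:8]`, three carbons in a row with two cumulated double bonds. To keep names straight: partner A is `C[C-:1]=[N+:6]=[O:4]`, which bears C1, O4 and N6, and partner B is `C=[C:7]=[CH2:8]`, which bears C7 and C8. The product is `C=C1CC(C)=NO1`, and the labelled equation is `C=[C:7]=[CH2:8].C[C-:1]=[N+:6]=[O:4]>>C=[C:7]1[O:4][N:6]=[C:1](C)[CH2:8]1`.

What must happen? C8-C1 forms. C7-O4 forms. That closes a ring of five atoms in the drawn product. The other double bond at C7 is left alone, so it ends up outside the ring. I commit to that bookkeeping and move on.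

Now the forecast. The forecaster reasoned that additions of this kind to simple alkenes go over moderate barriers. It thought the methyl group on C1 would add only slightly to the cost. It reasoned that giving up one of the cumulated double bonds should release much energy. From that the forecaster inferred that the saddle point should come early, with both new bonds still long. The forecaster also argued that the polarities of the ends pair up, and it expected the carbon-carbon contact to be the shorter of the two. The carbon-oxygen contact should then be the longer one, in the forecaster's view. I take those four commitments with me: a barrier, a position, two lengths.

Geometry comes next. I look at the carbon-carbon contact. The optimised saddle point has a C8-C1 distance of 2.23 Å at the transition state. On that contact, the forecast of 2.20 Å for C8-C1 came out 0.03 Å too short, which counts as a hit. For scale, the finished bond shows a C8-C1 distance of 1.51 Å at the product end of the path.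

Then the carbon-oxygen contact. Here the structure carries a C7-O4 distance of 2.33 Å at the transition state. The forecast of 2.45 Å for C7-O4 came out 0.12 Å too long, which counts as a hit. The closed ring ends with a C7-O4 distance of 1.38 Å at the product end of the path.

Is this a true saddle point? The vibrational analysis yields a single imaginary frequency of 456i cm-1. And the path has a single stage.

How far have the bonds come? I need a convention before I answer: bond orders are Wiberg bond orders in the IAO basis and charges are IAO charges, at B3LYP-D3(BJ)/def2-SVP. With that settled, C8-C1 stands at 29% of its change in bond order at the transition state. Likewise, C7-O4 stands at 20% of its change in bond order. As a single figure, the two forming bonds have made 24% of their change in bond order on average. I also note a synchronicity of 0.82 at the transition state. Where the saddle point sits on the path is now the question, and the blind forecast that the transition state would be early holds: the saddle point is early.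

Energies remain. One convention again: what follows is electronic energy at ωB97M-V/def2-TZVP on geometries from B3LYP-D3(BJ)/def2-SVP in the gas phase wherever nothing else is named, with each barrier counted from the separated molecules. I want to know what is paid and what is returned. Bending the chain of partner A takes 18.1 kcal/mol of electronic energy to distort partner A into its transition-state shape at B3LYP-D3(BJ)/def2-SVP in the gas phase. Partner B asks for 6.0 kcal/mol of electronic energy to distort partner B into its transition-state shape at B3LYP-D3(BJ)/def2-SVP in the gas phase. Against these stands an electronic interaction energy of -11.5 kcal/mol between the two distorted partners at the transition state at B3LYP-D3(BJ)/def2-SVP in the gas phase. The bookkeeping closes: the 18.1 kcal/mol of electronic energy to distort partner A, the 6.0 kcal/mol of electronic energy to distort partner B and the electronic interaction energy of -11.5 kcal/mol between them add up to the barrier of 12.6 kcal/mol in electronic energy above the separated molecules at B3LYP-D3(BJ)/def2-SVP in the gas phase.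

That was the level of the geometry. One step is left, the energy on the same geometry. The calculation arrives at a barrier in electronic energy above the separated molecules at ωB97M-V/def2-TZVP//B3LYP-D3(BJ)/def2-SVP in the gas phase that comes to 16.5 kcal/mol. For the height of the climb, the blind forecast of 12.5 kcal/mol for the barrier in electronic energy above the separated molecules at ωB97M-V/def2-TZVP//B3LYP-D3(BJ)/def2-SVP in the gas phase came out 4.0 kcal/mol too low.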